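The ring in which the bonds change at the saddle point of `N#C/[CH:8]=[CH:2]\[CH:5]=[CH2:7].CCOC(=O)[C:6]#[CH:4]>>CCOC(=O)[C:6]1=[CH:4][C@@H:8](C#N)[CH:2]=[CH:5][CH2:7]1` holds six reacting atoms: C7, C5, C2, C8, C4 and C6. On the left stand two molecules. In the first, C8 and C2 are joined by a double bond, C5 and C7 by another, and a single bond links C2 to C5; C8 bears the cyano group and C7 is a methylene end. In the second, C6 and C4 are joined by a triple bond, C6 bears the ester group and C4 a hydrogen. Reading across to the right, two bonds form, C7-C6 and C8-C4, and they close a six-membered carbon ring. C5-C2 rises to a double bond, while C7-C5 and C2-C8 each drop to a single bond. C6-C4, drawn triple on the left, is drawn double on the right. The step drawn here, read from left to right, is a Diels-Alder reaction with an alkyne as the dienophile. Turning an acyl group about its bond to the alkyne carbon can give more than one saddle point, and only one of them is given here, so its barrier is not shown to be the lowest; in a check of twelve reactions of ester and ketone alkynes (b3lyp-d3bj with def2-svp, three starts each, one group turned) two or three were found, the next about as high as the lowest on ten.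

The saddle point and the minima on both sides were optimised at B3LYP-D3(BJ)/def2-SVP. Every other level named here is a single point on those structures. Three questions stay open. What does each of these levels do to the barrier of this one saddle point? How high is that barrier at each level? And what does the reaction energy come to at each? What follows is electronic energy at B3LYP-D3(BJ)/def2-SVP in the gas phase, with each barrier counted from the separated molecules, wherever nothing else is named.

The first single point changes the basis set alone: going from B3LYP-D3(BJ)/def2-SVP to B3LYP-D3(BJ)/def2-TZVP//B3LYP-D3(BJ)/def2-SVP, in electronic energy in the gas phase, raises the barrier, counted from the separated molecules, by 2.8 kcal/mol. Keeping that basis set and taking another functional, going from B3LYP-D3(BJ)/def2-SVP to PBE0-D3(BJ)/def2-TZVP//B3LYP-D3(BJ)/def2-SVP, in electronic energy in the gas phase, moves the barrier, counted from the separated molecules, by 0.3 kcal/mol: the two values count as about the same. A third functional then returns to the basis set of the geometry's own level: going from B3LYP-D3(BJ)/def2-SVP to ωB97X-D/def2-SVP//B3LYP-D3(BJ)/def2-SVP, in electronic energy in the gas phase, raises the barrier, counted from the separated molecules, by 4.2 kcal/mol. With that third functional and a further basis set, going from B3LYP-D3(BJ)/def2-SVP to ωB97X-D/6-311+G(d,p)//B3LYP-D3(BJ)/def2-SVP, in electronic energy in the gas phase, raises the barrier, counted from the separated molecules, by 5.9 kcal/mol. The final single point keeps this further basis set and brings in a fourth functional: going from B3LYP-D3(BJ)/def2-SVP to M06-2X/6-311+G(d,p)//B3LYP-D3(BJ)/def2-SVP, in electronic energy in the gas phase, raises the barrier, counted from the separated molecules, by 3.9 kcal/mol.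

Now the barriers themselves, in the same order of levels. Every shift starts from a barrier that comes to 17.0 kcal/mol in electronic energy above the separated molecules at B3LYP-D3(BJ)/def2-SVP in the gas phase. The first single point assigns the saddle point a barrier that comes to 19.8 kcal/mol in electronic energy above the separated molecules at B3LYP-D3(BJ)/def2-TZVP//B3LYP-D3(BJ)/def2-SVP in the gas phase. The second assigns it a barrier that comes to 17.3 kcal/mol in electronic energy above the separated molecules at PBE0-D3(BJ)/def2-TZVP//B3LYP-D3(BJ)/def2-SVP in the gas phase. The third yields a barrier that comes to 21.2 kcal/mol in electronic energy above the separated molecules at ωB97X-D/def2-SVP//B3LYP-D3(BJ)/def2-SVP in the gas phase. The fourth yields a barrier that comes to 22.9 kcal/mol in electronic energy above the separated molecules at ωB97X-D/6-311+G(d,p)//B3LYP-D3(BJ)/def2-SVP in the gas phase. The series closes with a barrier that comes to 20.9 kcal/mol in electronic energy above the separated molecules at M06-2X/6-311+G(d,p)//B3LYP-D3(BJ)/def2-SVP in the gas phase.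

What separates the two ends of the step? For the geometry's own level the calculation has a reaction energy that comes to -66.4 kcal/mol in electronic energy between the separate, relaxed molecules of the two sides at B3LYP-D3(BJ)/def2-SVP in the gas phase. The first two single points bring a reaction energy that comes to -58.3 kcal/mol in electronic energy between the separate, relaxed molecules of the two sides at B3LYP-D3(BJ)/def2-TZVP//B3LYP-D3(BJ)/def2-SVP in the gas phase and a reaction energy that comes to -70.0 kcal/mol in electronic energy between the separate, relaxed molecules of the two sides at PBE0-D3(BJ)/def2-TZVP//B3LYP-D3(BJ)/def2-SVP in the gas phase. The third and fourth bring a reaction energy that comes to -73.3 kcal/mol in electronic energy between the separate, relaxed molecules of the two sides at ωB97X-D/def2-SVP//B3LYP-D3(BJ)/def2-SVP in the gas phase and a reaction energy that comes to -66.5 kcal/mol in electronic energy between the separate, relaxed molecules of the two sides at ωB97X-D/6-311+G(d,p)//B3LYP-D3(BJ)/def2-SVP in the gas phase. The series closes with a reaction energy that comes to -64.8 kcal/mol in electronic energy between the separate, relaxed molecules of the two sides at M06-2X/6-311+G(d,p)//B3LYP-D3(BJ)/def2-SVP in the gas phase.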